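In `C[C:9]1=[C:4](c2ccncc2)[CH2:5][C:2](=O)[O:6][CH2:1]1>>C[C:9]([C:4](c1ccncc1)=[CH2:5])=[CH2:1].O=[C:2]=[O:6]`, the bonds that have to break are C5-C2 and C1-O6, and no bond forms between atoms that were apart. The ring of the reactant `C[C:9]1=[C:4](c2ccncc2)[CH2:5][C:2](=O)[O:6][CH2:1]1` has six members: C1, O6, C2, C5, C4 and C9. C1 and C5 are methylene carbons, C2 carries the carbonyl oxygen, C4 carries the pyridine ring and C9 carries the methyl group. Three bonds gain order: C5-C4 rises to a double bond, C9-C1 rises to a double bond and O6-C2 rises to a double bond. C4-C9, the double bond of the ring, drops to a single bond. C2 leaves with its two oxygens, and the chain of C5, C4, C9 and C1 remains with the pyridine ring and the methyl group, drawn as `C=C(C)C(=C)c1ccncc1`. The step drawn here, read from left to right, is a retro-hetero-Diels-Alder loss of carbon dioxide from a 3,6-dihydro-2-pyranone to a diene.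

The saddle point of this step and the minima on both sides were optimised at B3LYP-D3(BJ)/def2-SVP, and each other level named below is a single point on those geometries. How high is the barrier to this loss of carbon dioxide? How far does that number differ from one level to the next, and what does each level give for the reaction energy? The level is B3LYP-D3(BJ)/def2-SVP in the gas phase and the energies are given in electronic energy, unless something else is named; a barrier is counted from the reactant at its lowest located minimum. For the step as optimised, the calculation finds a 39.2 kcal/mol barrier in electronic energy above the reactant at its lowest located minimum at B3LYP-D3(BJ)/def2-SVP in the gas phase. The single points open with a 40.8 kcal/mol barrier in electronic energy above the reactant at its lowest located minimum at B3LYP/def2-SVP//B3LYP-D3(BJ)/def2-SVP in the gas phase. One pair of levels shares its functional and differs in basis set, and it brings a 48.3 kcal/mol barrier in electronic energy above the reactant at its lowest located minimum at M06-2X/6-31G(d)//B3LYP-D3(BJ)/def2-SVP in the gas phase and a 46.9 kcal/mol barrier in electronic energy above the reactant at its lowest located minimum at M06-2X/def2-TZVP//B3LYP-D3(BJ)/def2-SVP in the gas phase. Next comes a 42.5 kcal/mol barrier in electronic energy above the reactant at its lowest located minimum at PBE0-D3(BJ)/def2-TZVP//B3LYP-D3(BJ)/def2-SVP in the gas phase. The series of barriers closes with a 43.1 kcal/mol barrier in electronic energy above the reactant at its lowest located minimum at ωB97X-D/6-311+G(d,p)//B3LYP-D3(BJ)/def2-SVP in the gas phase.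

Now the reaction energies, in the same order of levels. The level of the geometries returns a reaction energy in electronic energy between the separate, relaxed molecules of the two sides at B3LYP-D3(BJ)/def2-SVP in the gas phase that comes to 4.1 kcal/mol. The single points open with a reaction energy in electronic energy between the separate, relaxed molecules of the two sides at B3LYP/def2-SVP//B3LYP-D3(BJ)/def2-SVP in the gas phase that comes to 0.0 kcal/mol. The pair that shares a functional brings a reaction energy in electronic energy between the separate, relaxed molecules of the two sides at M06-2X/6-31G(d)//B3LYP-D3(BJ)/def2-SVP in the gas phase that comes to 8.8 kcal/mol and a reaction energy in electronic energy between the separate, relaxed molecules of the two sides at M06-2X/def2-TZVP//B3LYP-D3(BJ)/def2-SVP in the gas phase that comes to 2.7 kcal/mol. Next stands a reaction energy in electronic energy between the separate, relaxed molecules of the two sides at PBE0-D3(BJ)/def2-TZVP//B3LYP-D3(BJ)/def2-SVP in the gas phase that comes to 6.2 kcal/mol. This series closes with a reaction energy in electronic energy between the separate, relaxed molecules of the two sides at ωB97X-D/6-311+G(d,p)//B3LYP-D3(BJ)/def2-SVP in the gas phase that comes to 1.9 kcal/mol.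

The shifts of the barrier against the level of the geometries come next, with the dispersion term at their head. At B3LYP-D3(BJ)/def2-SVP, in electronic energy, the D3(BJ) dispersion term lowers the barrier, counted from the reactant at its lowest located minimum, by 1.5 kcal/mol. Among the single points, going from B3LYP-D3(BJ)/def2-SVP to M06-2X/6-31G(d)//B3LYP-D3(BJ)/def2-SVP, in electronic energy in the gas phase, raises the barrier, counted from the reactant at its lowest located minimum, by 9.0 kcal/mol. For the second basis set of that pair, going from B3LYP-D3(BJ)/def2-SVP to M06-2X/def2-TZVP//B3LYP-D3(BJ)/def2-SVP, in electronic energy in the gas phase, raises the barrier, counted from the reactant at its lowest located minimum, by 7.7 kcal/mol. In the same sequence, going from B3LYP-D3(BJ)/def2-SVP to PBE0-D3(BJ)/def2-TZVP//B3LYP-D3(BJ)/def2-SVP, in electronic energy in the gas phase, raises the barrier, counted from the reactant at its lowest located minimum, by 3.3 kcal/mol. Closing the sequence, going from B3LYP-D3(BJ)/def2-SVP to ωB97X-D/6-311+G(d,p)//B3LYP-D3(BJ)/def2-SVP, in electronic energy in the gas phase, raises the barrier, counted from the reactant at its lowest located minimum, by 3.9 kcal/mol.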